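Which bonds change in the step below, and how far is its reaction energy corrected by the count of molecules and by its class?

The step as drawn is `CC[C@:8]12C(C)=[CH:2][C@H:6]([N:1]=[N:10]1)[N:4]=[N:5]2>>CC[c:8]1c(C)[cH:2][cH:6][n:1][n:10]1.[N:4]#[N:5]`. The step drawn here, read from left to right, is a retro-Diels-Alder loss of dinitrogen from the bicyclic adduct of an azine and an alkyne.

C8 carries the ethyl group, and the ring carbon next to it carries the methyl group. C6 carries one hydrogen, and so does its neighbour C2. The reactant is a bicycle with C8 and C6 as its bridgeheads, and three bridges of two atoms span them: N5-N4, N10-N1 and the carbon-carbon double bond that ends at C2. Each bridgehead holds two nitrogens: N5 and N10 at C8, N4 and N1 at C6.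

C8-N5 breaks and N4-C6 breaks, so two bonds are gone on the product side. No pair of atoms is newly joined there. N4 and N5 leave as dinitrogen, one of the two products, and N4-N5 rises from the drawn double bond to a triple bond. The other product is a pyridazine, a six-membered ring with two adjacent nitrogens. In this ring C8-N10, C6-N1 and C6-C2 gain double-bond character, and N1-N10 gives up double-bond character.

Throughout this class one molecule becomes two; for both reaction energies the reactant side's energy is taken off the product side's: a difference between the separate, relaxed molecules of the two sides; energies, geometries and harmonic frequencies alike come from B3LYP-D3(BJ)/def2-SVP, gas phase; the free energies refer to 298.15 K and to ideal gases at 1 atm each; by the entropy term is meant minus the temperature times the step's change of entropy: plus where entropy falls, minus where it rises. This step's reaction energy is -59.2 kcal/mol in electronic energy and -72.5 kcal/mol in free energy: a correction of -13.3 kcal/mol. One molecule ends as two, so vibration has turned into free motion: the entropy term alone comes to -12.4 kcal/mol; the rest of the correction, -0.9 kcal/mol, is zero-point energy and thermal enthalpy. Leaving the class aside and counting all 8,900 computed steps in which one molecule becomes two, none larger than 27 non-hydrogen atoms, the corrections have -15.2 kcal/mol as their median, and four in five of them lie from -17.1 kcal/mol to -13.4 kcal/mol; where no class is known, the rule by the count of molecules serves: take 15.2 kcal/mol off the electronic reaction energy and keep a margin of 1.9 kcal/mol. That margin comes from the steps counted, most of which lose a small molecule, and does not hold for every class: many steps that split a molecule take off about 18 kcal/mol. In this one class 54 steps are counted: median correction -13.4 kcal/mol, four fifths of them between -14.3 kcal/mol and -13.1 kcal/mol; the step told here stands inside that range. The class's rule gives a further step's reaction energy in free energy as its electronic reaction energy less 13.4 kcal/mol, and its margin is 0.9 kcal/mol, and at least four in five of the counted corrections lie that near the median; neither margin says how accurate a reaction energy is at this level: each measures the spread of the correction. On this step, by the count of molecules alone, -59.2 kcal/mol less 15.2 kcal/mol gives -74.4 kcal/mol, which lies 1.9 kcal/mol from the computed -72.5 kcal/mol: inside the count's margin of 1.9 kcal/mol. By the class's rule the estimate is -59.2 kcal/mol less 13.4 kcal/mol, or -72.6 kcal/mol: a gap of 0.1 kcal/mol to the computed -72.5 kcal/mol, inside that rule's margin of 0.9 kcal/mol; here the class's rule comes nearer.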